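The question is which bonds this step makes and loses, and where the step stands in its class. In `[CH:4]#[N+:9][NH-:1].C[C@H](C(F)(F)F)[CH:5]=[O:7]>>C[C@H](C(F)(F)F)[C@@H:5]1[NH:1][N:9]=[CH:4][O:7]1`, C4 at one end of the left-hand molecule carries a single hydrogen, N1 at the other end carries a hydrogen and the negative formal charge, and N9 between them carries the positive formal charge. C5, the aldehyde carbon of the other molecule, bears O7 and a hydrogen, and its neighbouring carbon bears a methyl group, a trifluoromethyl group and a hydrogen.

As drawn, from left to right, this step is a 1,3-dipolar cycloaddition of a nitrile imine to a carbonyl group.

The left side thus holds the nitrile imine and the aldehyde, and the right side holds one neutral molecule, a five-membered ring of two carbons, two nitrogens and one oxygen with the fluorinated side chain on C5. Two new bonds stand in the product: C4-O7 forms and N1-C5 forms. C4-N9, a triple bond on the left, is a double bond on the right, and O7-C5 drops to a single bond. No drawn connection between two atoms is gone altogether. The formal charges on N1 and N9 are absent from the product, and C5 is a new stereocentre there.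

Each reaction energy is taken between the separate, relaxed molecules of the two sides; the energies are electronic, in the gas phase; only the level of the energy changes: the geometries are those of B3LYP-D3(BJ)/def2-SVP. For this step the calculation gives a reaction energy of -57.9 kcal/mol at M06-2X/def2-TZVP and of -59.2 kcal/mol at ωB97M-V/def2-TZVP, a shift of -1.3 kcal/mol. Within the class, over 67 counted steps, the shift has its median at -2.0 kcal/mol; -2.9 kcal/mol to -1.3 kcal/mol holds eight of ten; this step, one of those counted, lies at the upper end of that span. As to a further step of the class, the reaction energy at ωB97M-V/def2-TZVP is estimated as the one at M06-2X/def2-TZVP less 2.0 kcal/mol, allowing 0.9 kcal/mol, as far as that span reaches from the median; that margin is on the change of level alone. Worked on this step, -57.9 kcal/mol less 2.0 kcal/mol makes -59.9 kcal/mol; the calculation at ωB97M-V/def2-TZVP has -59.2 kcal/mol; the difference, 0.7 kcal/mol, is inside the margin.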